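`[H]/[N:3]=[CH:2]/C(C)[CH:6](N)[NH2:5]`

Two bonds have to be made, C2-H6 and N3-H5, and two have to be given up, C6-H6 and N5-H5. That is what the drawn structures say when `[H]/[N:3]=[CH:2]/C(C)[CH:6](N)[NH2:5]` is set beside `[H]/[N:5]=[C:6](\N)C(C)[CH2:2][NH2:3]`. The starting material carries an imine carbon, C2, at one end and a carbon with two amino groups, C6, at the other, with a methyl-bearing carbon between them. H6 leaves C6 and ends on C2. H5 leaves N5 and ends on N3. As drawn, C2-N3 drops to a single bond and C6-N5 rises to a double bond. In plain words, the imine is reduced to a primary amine and the diamino carbon is oxidised to an amidine, all inside one molecule and in one step. At the saddle point the reacting atoms form a ring of six atoms, with both hydrogens passing across it.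

The saddle point and the minima on either side of it were optimised at B3LYP-D3(BJ)/def2-SVP in the gas phase; the two other levels are single points on those structures.

What does a chemist want to know about such a transfer? How high is the hill, what does the product side give back, and how does each number depend on the level named beside it?

A word on conventions: energies are given in electronic energy at B3LYP-D3(BJ)/def2-SVP in the gas phase, unless something else is named, and a barrier is counted from the minimum at the reactant end of the path.

For the climb at the geometry's own level the calculation finds a barrier of 50.7 kcal/mol in electronic energy above the minimum at the reactant end of the path at B3LYP-D3(BJ)/def2-SVP in the gas phase. The two ends of the path are separated by a reaction energy of -11.9 kcal/mol in electronic energy between the minima at the two ends of the path at B3LYP-D3(BJ)/def2-SVP in the gas phase.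

Now the second level. The same hydrogen shuffle comes out with a barrier of 59.0 kcal/mol in electronic energy above the minimum at the reactant end of the path at M06-2X/def2-TZVP//B3LYP-D3(BJ)/def2-SVP in the gas phase. As for the difference, going from B3LYP-D3(BJ)/def2-SVP to M06-2X/def2-TZVP//B3LYP-D3(BJ)/def2-SVP, in electronic energy in the gas phase, raises the barrier, counted from the minimum at the reactant end of the path, by 8.3 kcal/mol. The amidine side is reached with a reaction energy of -10.3 kcal/mol in electronic energy between the minima at the two ends of the path at M06-2X/def2-TZVP//B3LYP-D3(BJ)/def2-SVP in the gas phase.

Then the third level. Here the computed result is a barrier of 58.5 kcal/mol in electronic energy above the minimum at the reactant end of the path at ωB97M-V/def2-TZVP//B3LYP-D3(BJ)/def2-SVP in the gas phase. For the two minima it is a reaction energy of -10.0 kcal/mol in electronic energy between the minima at the two ends of the path at ωB97M-V/def2-TZVP//B3LYP-D3(BJ)/def2-SVP in the gas phase. Set against the starting level, going from B3LYP-D3(BJ)/def2-SVP to ωB97M-V/def2-TZVP//B3LYP-D3(BJ)/def2-SVP, in electronic energy in the gas phase, raises the barrier, counted from the minimum at the reactant end of the path, by 7.9 kcal/mol.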